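`O=C1CCC[CH2:4][C@H:2]1[O:3][CH:9]=[O:6]`

Which atoms make up the ring in which the bonds change? Six reacting atoms, H4, C4, C2, O3, C9 and O6, form it at the transition state of the step `O=C1CCC[CH2:4][C@H:2]1[O:3][CH:9]=[O:6]>>[OH:6][CH:9]=[O:3].O=C1CCC[CH:4]=[CH:2]1`.

The step drawn here, read from left to right, is an ester pyrolysis (syn elimination of an acid from a carboxylic or carbonic ester).

What are the molecules on the two sides? The left side holds one molecule, `[O:6]=[CH:9][O:3][C@@H:2]1[CH2:4]CCCC1=O`: a cyclohexanone whose ring carbon C2, next to the ketone carbon, carries a formate ester through O3. The right side holds two molecules: formic acid, `O=CO`, and cyclohexenone, `O=C1C=CCCC1`.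

What is new on the product side? H4-O6 forms, and O6 becomes the hydroxyl oxygen of the acid. O3-C9 rises to a double bond, and O3 becomes the carbonyl oxygen of the acid. C4-C2 rises to a double bond inside the carbon ring.

What is gone from the reactant side? H4-C4 breaks, and the ring methylene carbon C4 gives up H4. C2-O3 breaks, and this parts the formate unit from the ring. C9-O6 drops to a single bond.

What sits at the reacting atoms? The acyl carbon C9 bears a hydrogen and carries no carbon substituent. C2 is the one stereocentre drawn in the reactant, and in cyclohexenone it is a doubly bonded ring carbon. The double bond C4-C2 stands in conjugation with the ketone carbonyl, with C2 joined directly to the ketone carbon.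

The level is B3LYP-D3(BJ)/def2-SVP in the gas phase, for geometries and harmonic frequencies too; the class is one in which one molecule becomes two; both reaction energies are differences between the separate, relaxed molecules of the two sides, product side less reactant side; free energies are for ideal gases at 298.15 K, each species at 1 atm.

The correction of this step is -15.0 kcal/mol: its reaction energy is 15.4 kcal/mol in electronic energy and 0.4 kcal/mol in free energy.

-12.7 kcal/mol is the entropy term by itself: splitting one molecule into two trades vibration for translation and rotation; beside the entropy term stands -2.3 kcal/mol of zero-point energy and thermal enthalpy.

Across all classes, over 8,144 computed steps in which one molecule becomes two (none larger than 24 non-hydrogen atoms), the middle one of the corrections is -15.1 kcal/mol; four in five stay between -17.1 kcal/mol and -13.3 kcal/mol; where no class is known, take 15.1 kcal/mol off the electronic reaction energy and keep a margin of 2.0 kcal/mol. That margin comes from the steps counted, most of which lose a small molecule, and does not hold for every class: many steps that split a molecule take off about 18 kcal/mol.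

Among 226 counted steps of this class the median correction is -14.9 kcal/mol; -15.9 kcal/mol to -14.0 kcal/mol holds four in five; this step lies inside that range.

The finer rule puts the reaction energy in free energy of a further step of the class at its electronic reaction energy less 14.9 kcal/mol, margin 1.0 kcal/mol, as far as that range reaches from the median; the two margins come from how far the corrections scatter; the error of the level itself is in neither.

The coarser rule, worked on this step, gives 0.3 kcal/mol where the calculation has 0.4 kcal/mol: 0.1 kcal/mol apart, inside the coarser rule's margin of 2.0 kcal/mol.

The class's rule yields 15.4 kcal/mol less 14.9 kcal/mol, that is 0.5 kcal/mol, and leaves 0.1 kcal/mol to the computed 0.4 kcal/mol: inside the class's margin of 1.0 kcal/mol; here the two rules come equally near.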